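`Br[C:3]([CH:9]=[CH2:6])=[CH2:1].COC(=O)[C:7](Br)=[CH2:2]`

Look at the ring of atoms in which the bonds change, and trace it with me: C1, C3, C9, C6, C2, C7, and back to C1. That is a ring of six reacting atoms. Four of them come from the diene `[CH2:6]=[CH:9][C:3](=[CH2:1])Br`, which carries a bromine on C3. The other two, C2 and C7, come from `[CH2:2]=[C:7](Br)C(=O)OC`, where C7 holds both a bromine and the ester group.

What has to happen? C6-C2 forms and C1-C7 forms, so a six-membered carbocycle closes. C6-C9 drops to a single bond, C3-C1 drops to a single bond, and C2-C7 drops to a single bond. C9-C3 rises to a double bond. The product is `COC(=O)[C@]1(Br)CCC=C(Br)C1`. The transition state is endo, with the diene s-cis.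

Now you ask: how high is the barrier? A fair question, but which barrier do you mean? One saddle point can be quoted in several kinds of energy, and each quotation is correct. We need a convention before any value appears. Here it is: energies are given in electronic energy at ωB97M-V/def2-TZVP//B3LYP-D3(BJ)/def2-SVP in the gas phase, unless something else is named, and a barrier is counted from the separated molecules.

Start with the bare quantity. For this saddle point the calculation finds a barrier in electronic energy above the separated molecules at ωB97M-V/def2-TZVP//B3LYP-D3(BJ)/def2-SVP in the gas phase that comes to 16.7 kcal/mol.

What does the zero-point energy do? Here going from electronic energy to electronic energy with zero-point energy at B3LYP-D3(BJ)/def2-SVP in the gas phase raises the barrier, counted from the separated molecules, by 1.6 kcal/mol. The result is a barrier in electronic energy with zero-point energy above the separated molecules at ωB97M-V/def2-TZVP//B3LYP-D3(BJ)/def2-SVP in the gas phase that comes to 18.3 kcal/mol.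

And the enthalpy? You will see that going from electronic energy to enthalpy at B3LYP-D3(BJ)/def2-SVP in the gas phase moves the barrier, counted from the separated molecules, by 1.0 kcal/mol, which counts as about the same. Quoted that way, the step has a barrier in enthalpy above the separated molecules at ωB97M-V/def2-TZVP//B3LYP-D3(BJ)/def2-SVP in the gas phase that comes to 17.7 kcal/mol.

Next comes the free energy. The free energy of activation is the free energy of the transition state minus that of the starting molecules. For this step the computed value is a barrier in free energy (harmonic, 1 atm) above the separated molecules at ωB97M-V/def2-TZVP//B3LYP-D3(BJ)/def2-SVP in the gas phase that comes to 32.0 kcal/mol. In this case going from electronic energy to free energy (harmonic, 1 atm) at B3LYP-D3(BJ)/def2-SVP in the gas phase raises the barrier, counted from the separated molecules, by 15.3 kcal/mol.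

Are you finished there? Two choices remain open inside the free energy itself. One is the treatment of the low modes. With the other treatment the step shows a barrier in free energy (low modes after Grimme, 1 atm) above the separated molecules at ωB97M-V/def2-TZVP//B3LYP-D3(BJ)/def2-SVP in the gas phase that comes to 32.7 kcal/mol.

The second choice is the standard state. Keeping the harmonic treatment and changing the standard state, you obtain a barrier in free energy (harmonic, 1 M) above the separated molecules at ωB97M-V/def2-TZVP//B3LYP-D3(BJ)/def2-SVP in the gas phase that comes to 30.1 kcal/mol. Make both choices at once, and the same saddle point has a barrier in free energy (low modes after Grimme, 1 M) above the separated molecules at ωB97M-V/def2-TZVP//B3LYP-D3(BJ)/def2-SVP in the gas phase that comes to 30.8 kcal/mol.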